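Start with the bonds that have to be broken and made in `CO[C:9]1=[CH:4][C@H:1]2[O:6][C:11](=O)[C@@H:2]1[C:8](OC)=[C:7]2C>>CO[c:9]1[cH:4][cH:1][c:7](C)[c:8](OC)[cH:2]1.O=[C:11]=[O:6]`: C2-C11 and C1-O6 break, O6-C11 rises to a double bond, and C2-C9, C2-C8, C4-C1 and C1-C7 gain double-bond character, while C9-C4 and C8-C7 lose part of theirs.

The step drawn here, read from left to right, is a retro-Diels-Alder loss of carbon dioxide from the bicyclic adduct of a 2-pyrone and an alkyne.

What does the reactant look like? It is a single molecule with two bridgehead carbons, C1 and C2, each bearing one hydrogen. Three bridges join them. One bridge runs through C4 and C9 and holds the double bond C9-C4; C4 bears a hydrogen and C9 a methoxy group. Another runs through C7 and C8 and holds the double bond C8-C7; C7 bears a methyl group and C8 a methoxy group. The third is the ester bridge: O6 sits on C1, C11 sits on C2, and C11 also carries a carbonyl oxygen. Any two bridges and the bridgeheads form a six-membered ring, and the drawing holds three such rings.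

Where do the breaking bonds lie? C2-C11 and C1-O6 are the two links that tie the ester bridge to the bridgeheads. Which groups stand near them? The two methoxy groups stand on C9 and C8, the two neighbours of C2 in the carbon bridges, and the methyl group stands on C7, a neighbour of C1.

Does any connection arise between atoms that were apart? No: each bond named above already joins its two atoms in the reactant.

What is new in the products? C1, C4, C9, C2, C8 and C7 now form a benzene ring, and C1 and C2 have each lost their link to the ester bridge. That bridge has left as carbon dioxide, with C11 doubly bonded to O6 and to its carbonyl oxygen.

Counted from the reactant at its lowest located minimum; in this class one molecule passes through the saddle point; all at B3LYP-D3(BJ)/def2-SVP, geometries and harmonic frequencies too, as an ideal gas at 298.15 K and 1 atm. Added here are the changes in zero-point energy and thermal enthalpy and the entropy term, which is minus the temperature times the change in entropy. The barrier goes from 9.8 kcal/mol in electronic energy to 8.3 kcal/mol in free energy: by -1.5 kcal/mol. The entropy term alone comes to -0.1 kcal/mol: a single molecule keeps its translation and nearly all its rotation on the way to the saddle point. Four in five of 163 counted reactions of the class show a correction from -2.2 kcal/mol to -1.5 kcal/mol, median -1.9 kcal/mol; here it lies at the upper end of that range. Among these reactions a correction of -1.9 kcal/mol brought the electronic barrier to the one in free energy, within a margin of 0.4 kcal/mol, in at least four cases in five. 9.8 kcal/mol less 1.9 kcal/mol leaves 7.9 kcal/mol; computed: 8.3 kcal/mol; the gap, 0.4 kcal/mol, lies inside the margin.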